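`CC(=O)[C:1]#[N+:2][N-:3]C.C/[CH:8]=[CH:7]\C=O`

Student: What happens, bond by bond, when these two molecules react?

Tutor: Begin with the ring of five atoms in which the bonds change, C1, N2, N3, C7 and C8, and read them off the reaction as drawn: `CC(=O)[C:1]#[N+:2][N-:3]C.C/[CH:8]=[CH:7]\C=O>>CC(=O)[C:1]1=[N:2][N:3](C)[C@H:7](C=O)[C@@H:8]1C`. As drawn, from left to right, this step is a 1,3-dipolar cycloaddition of a nitrile imine to an alkene.

Take the left molecule first. C1 carries the acetyl group and is drawn with a triple bond to N2. N2 bears the formal plus charge, and its neighbour N3 bears the formal minus charge and a methyl group. In the second molecule, C8 and C7 share the double bond; C8 carries a methyl group and C7 carries the aldehyde group.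

Now read the right side. The five atoms stand in one ring, with the acetyl group still on C1, the methyl group still on N3, the aldehyde group on C7 and the other methyl group on C8. Two bonds form, C1-C8 and N3-C7. C8-C7 drops to a single bond, and C1-N2 is drawn double on this side.

What the drawing leaves open is where the transition state lies, how high it stands, how far the forming bonds have come there, and whether they change together or one after the other.

For the path, energies are given in electronic energy at B3LYP-D3(BJ)/def2-SVP in the gas phase and a barrier is counted from the complex of the two partners, unless something else is named. The bond orders are of Wiberg's kind, in the IAO basis.

Where does the transition state lie? The transition state is reached at 25% of the stretch of the path in which the bonds change. The atoms to look at are C1 and C8, then N3 and C7. 25% into the stretch of the path in which the bonds change, the electronic energy at B3LYP-D3(BJ)/def2-SVP in the gas phase stands at 10.7 kcal/mol above the complex of the two partners; C1-C8 is 2.29 Å long (bond order 0.23), N3-C7 is 2.58 Å long (0.12).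

And how high is that climb? The calculation gives a 10.7 kcal/mol barrier in electronic energy above the complex of the two partners at B3LYP-D3(BJ)/def2-SVP in the gas phase. Right beside it stands a 12.1 kcal/mol barrier in electronic energy above the complex of the two partners at ωB97M-V/def2-TZVP//B3LYP-D3(BJ)/def2-SVP in the gas phase.

How far have the forming bonds come at the transition state? The two forming bonds have made 18% of their change in bond order at the transition state, on average: by that measure (under 40% early, over 60% late) it is early; where it lies on the way, in per cent of the stretch, is another measure. The path has a single stage.

Do C1-C8 and N3-C7 change together or one after the other? Along the path N3-C7 lags behind C1-C8. Bond by bond, C1-C8 has made half of its change by 40% of the stretch of the path in which the bonds change, and N3-C7 has made half of its change by 64% of that stretch.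

Look again at the pairs C1 and C8, N3 and C7. 97% into the stretch of the path in which the bonds change, the electronic energy at B3LYP-D3(BJ)/def2-SVP in the gas phase stands at 35.9 kcal/mol below the complex of the two partners; C1-C8 is 1.53 Å long (bond order 0.96), N3-C7 is 1.66 Å long (0.84). The path goes on beyond the point at 97% of that stretch: the energy there is still 16.0 kcal/mol above the minimum at the product end of the path. The calculation gives a reaction energy that comes to -51.9 kcal/mol in electronic energy between the minima at the two ends of the path at B3LYP-D3(BJ)/def2-SVP in the gas phase. This step's reaction energy is better taken from ωB97M-V/def2-TZVP, which on the same geometries gives -60.9 kcal/mol.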